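The groups at the reacting atoms can be read from the reaction as drawn: `C[SiH:6](C)[O:7]/[CH:3]=[CH:9]\[CH:8]=[N:2]\c1ccoc1>>C[SiH:6](C)[N:2](c1ccoc1)/[CH:8]=[CH:9]\[CH:3]=[O:7]`. As drawn, from left to right, this step is a 1,5-shift of a silyl group from oxygen to nitrogen.

The reactant, `C[SiH:6](C)[O:7]/[CH:3]=[CH:9]\[CH:8]=[N:2]\c1ccoc1`, carries the silyl group on O7. Si6 bears two methyl groups and one hydrogen, and its fourth bond runs to O7. O7 is bonded to C3, one end of the C9-C3 double bond. C3 and C9 each carry one hydrogen, and so does C8, which is joined to C9 by a single bond and to N2 by a double bond. The atoms O7, C3, C9, C8 and N2 form an open chain of five atoms, and its two ends are the atoms that hold Si6 in the reactant and in the product. Across the C9-C3 double bond, O7 and C8 stand on the same side; across the N2-C8 double bond, C9 and the substituent on N2 stand on opposite sides. That substituent is a furan ring, joined through a ring carbon one atom removed from the ring oxygen. The reactant is a silyl enol ether and an imine in one molecule.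

Six bonds change. N2-Si6 forms and O7-Si6 breaks. Within the chain, C8-C9 rises to a double bond, C3-O7 rises to a double bond, N2-C8 drops to a single bond and C9-C3 drops to a single bond. The two methyl groups and the hydrogen stay on Si6, and the furan ring stays on N2.

The product, `C[SiH:6](C)[N:2](/[CH:8]=[CH:9]\[CH:3]=[O:7])c1ccoc1`, is an aldehyde at C3 and an enamine at N2: N2 now bears Si6, the furan ring and C8, each through a single bond, while O7 bears C3 alone. Across the new C8-C9 double bond, N2 and C3 stand on the same side.

Counted from the reactant at its lowest located minimum; in this class one molecule passes through the saddle point; all at B3LYP-D3(BJ)/def2-SVP in the gas phase, the geometries and harmonic frequencies too. Added here is the change in zero-point energy, the energy that a molecule's vibrations keep even at absolute zero. This reaction's barrier: 6.8 kcal/mol in electronic energy, 7.2 kcal/mol with zero-point energy; the correction is +0.4 kcal/mol. 46 reactions of the class are counted: their median correction is +0.5 kcal/mol, and four of five run from +0.3 kcal/mol to +0.9 kcal/mol. What to try on a further reaction of the class: add 0.5 kcal/mol, allow a margin of 0.4 kcal/mol; at least four cases in five stayed inside that. For this reaction the sum is 7.3 kcal/mol, the computed barrier 7.2 kcal/mol: a gap of 0.1 kcal/mol, inside the margin.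

How often such an estimate holds was counted on some computed cases of the class; for further cases it may hold less often.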